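The bonds to make and break stand in `C[C:9](=O)[O:1]/[C:7](C)=[N:2]/c1cc(F)cc(F)c1>>C[C:9](=O)[N:2](c1cc(F)cc(F)c1)[C:7](C)=[O:1]`: N2-C9 forms and O1-C9 breaks. As drawn, from left to right, this step is a Mumm rearrangement.

The reactant is an open-chain isoimide. Its carbon C7 carries a methyl group and has two heteroatom neighbours, O1 through a single bond and N2 through a double bond. O1 has C9 as its second neighbour. C9 is the carbon of an acetyl group, and so it bears a methyl group and a carbonyl oxygen as well as O1. That carbonyl oxygen has no label, and its double bond to C9 stands unchanged on both sides of the reaction. N2 has two neighbours in the reactant: C7 and a carbon of a phenyl ring. The ring carries two fluorine atoms, both meta to N2, and hydrogen at its other positions. The ring holds the only cycle in the molecule as drawn.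

C9 exchanges one partner for another, and both partners are bonded to C7. O1 and N2 both stay on C7, and the bonds between them and C7 change in order: C7-O1 rises to a double bond and C7-N2 drops to a single bond. The methyl groups and the fluorinated ring keep their places on C7, C9 and N2.

The product is an imide. N2 now has three neighbours, namely C7, C9 and the ring carbon, and O1 is a carbonyl oxygen on C7. As drawn, the two acetyl groups on N2 differ only in their labels.

Electronic energies in the gas phase, barriers from the reactant at its lowest located minimum; both levels on geometries from B3LYP-D3(BJ)/def2-SVP. -1.1 kcal/mol: by so much this step's barrier moves from B3LYP/def2-SVP, 19.0 kcal/mol, to B3LYP-D3(BJ)/def2-SVP, 17.9 kcal/mol. Of its class 110 steps are computed alike: for them that move has a median of -1.0 kcal/mol, and eight of ten lie between -2.0 kcal/mol and +0.3 kcal/mol: this step lies inside that span. Add the class's median to a barrier at B3LYP/def2-SVP: in eight of ten or more of these steps the sum lay within 1.3 kcal/mol of the barrier at B3LYP-D3(BJ)/def2-SVP; on a next step of the class allow for as much. On this step itself 19.0 kcal/mol with the median added gives 18.0 kcal/mol, 0.1 kcal/mol from the 17.9 kcal/mol at B3LYP-D3(BJ)/def2-SVP: within that allowance; without the median added the miss is 1.1 kcal/mol; this step is one of the 110 steps counted.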